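`C[C:3](=O)[O:4]/[C:2](C)=[CH:5]\[C:7](c1ccc(Br)cc1)=[O:6]`

Let us start with what sits where on the board. An acetyl group stands on O4, with C3 as its carbonyl carbon. O4 is bonded to C2, and C2 carries a methyl group and a double bond to C5. C5 bears one hydrogen and links on to C7. C7 carries a bromophenyl ring and the carbonyl oxygen O6.

Here is the step as drawn: `C[C:3](=O)[O:4]/[C:2](C)=[CH:5]\[C:7](c1ccc(Br)cc1)=[O:6]>>C[C:3](=O)[O:6]/[C:7](c1ccc(Br)cc1)=[CH:5]\[C:2](C)=[O:4]`.

As drawn, from left to right, this step is a 1,5-shift of an acyl group between the two oxygens of an enol ester of a 1,3-dicarbonyl compound.

Two bonds are at stake at C3: O6-C3 forms and O4-C3 breaks. The drawing also moves the double bonds: C2-O4 rises to a double bond, C2-C5 drops to a single bond, C7-C5 rises to a double bond, and O6-C7 drops to a single bond.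

What should we look for? The forecaster reasoned that an ester carbonyl carbon would accept a lone pair from O6 before releasing O4. It pictured a tetrahedral-like carbon at C3 on the way. The path should then run in two stages, with the cleavage of O4-C3 coming late. That bridged structure would lie midway between the two enol esters, which should put the transition state at the centre. The forecaster reasoned that neither O6 nor O4 would be strongly activated, and that no proton would help. It argued that the bromophenyl ketone would weaken O6 as a nucleophile and would help O4 leave, and that the two effects should roughly cancel. The forecaster inferred its figure for the barrier from these points.

Now we walk along the path, and we need our conventions on the board. Energies are given in electronic energy at B3LYP-D3(BJ)/def2-SVP in the gas phase, unless something else is named, and a barrier is counted from the minimum at the reactant end of the path, and the charges are IAO charges and the bond orders are of Wiberg's kind, in the IAO basis.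

Look at C3 and its two oxygens: at 1% of the stretch of the path in which the bonds change the electronic energy at B3LYP-D3(BJ)/def2-SVP in the gas phase is 2.4 kcal/mol above the minimum at the reactant end of the path, with O6-C3 at 2.35 Å (bond order 0.06), O4-C3 at 1.41 Å (0.90).

Where does the transition state lie? The transition state lies at 53% of the stretch of the path in which the bonds change. At that point we go back to C3 and its two oxygens: at 53% of the stretch of the path in which the bonds change the electronic energy at B3LYP-D3(BJ)/def2-SVP in the gas phase is 12.0 kcal/mol above the minimum at the reactant end of the path, with O6-C3 at 1.74 Å (bond order 0.47), O4-C3 at 1.74 Å (0.47).

The climb to this point comes out as a barrier in electronic energy above the minimum at the reactant end of the path at B3LYP-D3(BJ)/def2-SVP in the gas phase that comes to 12.0 kcal/mol. Beside it stands a barrier in electronic energy above the minimum at the reactant end of the path at ωB97M-V/def2-TZVP//B3LYP-D3(BJ)/def2-SVP in the gas phase that comes to 13.8 kcal/mol. The blind forecast of 31.0 kcal/mol for the barrier in electronic energy above the minimum at the reactant end of the path at B3LYP-D3(BJ)/def2-SVP in the gas phase was 19.0 kcal/mol too high.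

On the position of the saddle point, the blind forecast that the transition state would be central holds: judged by how far the bond changes have come, the transition state is central.

Do O6-C3 and O4-C3 change one after the other, or together? The forecast that O6-C3 would change before O4-C3 along the path does not hold: along the path O4-C3 and O6-C3 change together.

And how many stages does the path have? The forecast that the path would run in two stages does not hold: along the path the bonds change in one stage.

The point at 53% of the stretch of the path in which the bonds change is not the path's end: its energy stands 11.7 kcal/mol above the minimum at the product end of the path. There remains a 0.3 kcal/mol reaction energy in electronic energy between the minima at the two ends of the path at B3LYP-D3(BJ)/def2-SVP in the gas phase.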